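Which bonds change in `C[C:2](C[C:9](=O)[O:8]N)=[O:5]>>C[C@@:2]1([O:8]N)C[C:9](=O)[O:5]1`, and how far does its barrier depend on the calculation?

Two new bonds are needed: C2-O8 forms and C9-O5 forms; C9-O8 breaks, and C2-O5 drops to a single bond. Two carbon-oxygen bonds form, a carbon-oxygen bond breaks and a carbon-oxygen double bond becomes a single bond: this step and the other members of its class, steps that start from one molecule, taken from two public data sets and computed anew, share this pattern of bonds. The class takes in which changing bonds share an atom and leaves out all else in a structure; in size the members go up to 10 non-hydrogen atoms.

Let us take the reactant slowly. It is an open chain with no formal charge on any atom. C2 is a ketone carbon: it bears a methyl group and is doubly bonded to O5. A methylene group links C2 to C9. C9 is a second carbonyl carbon, with its own doubly bonded oxygen and a single bond to O8. O8 carries an amino group, and that nitrogen is bonded to O8 alone among the heavy atoms.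

At the saddle point the reacting atoms C2, O8, C9 and O5 form a ring of four atoms.

New in the product is a lactone ring of four atoms, made up of C2, the methylene carbon, C9 and O5. C2 now bears O8 with its amino group and is drawn as a stereocentre. O5 bridges C2 and C9, and C9 bears O5 in place of O8.

Electronic energies in the gas phase, barriers from the minimum at the reactant end of the path; both levels on geometries from B3LYP-D3(BJ)/def2-SVP. Between M06-2X/def2-TZVP and ωB97M-V/def2-TZVP this step's barrier moves by -3.3 kcal/mol: from 64.2 kcal/mol to 60.9 kcal/mol. Among the 72 steps of its class computed alike the median move is -3.0 kcal/mol; between -3.9 kcal/mol and -2.4 kcal/mol lie eight of ten: this step lies inside that span. What carries over to a next step computed alike is the barrier at M06-2X/def2-TZVP plus the class's median, with an allowance of 0.9 kcal/mol, as an estimate of the barrier at ωB97M-V/def2-TZVP: of the steps counted, eight of ten or more bear that out. If nothing is added, this step's barrier at M06-2X/def2-TZVP is 3.3 kcal/mol off the one at ωB97M-V/def2-TZVP; once the median is added the distance is 0.3 kcal/mol (the sum: 61.2 kcal/mol): within the allowance. This step is one of the 72 steps counted.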